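Let us start with the bonds, and you can follow them on the labelled reaction `[H]/N=[C:6](/[CH3:2])[CH2:4]C[CH:9]=[O:5]>>C1[CH:9]([OH:5])[CH2:4]1.N=[C:6]=[CH2:2]`. Two bonds form: C4-C9 closes between the methylene carbon next to the imine and the aldehyde carbon, and O5-H2 is the new bond from the aldehyde oxygen to a methyl hydrogen. Two bonds break: C4-C6 is lost between that methylene carbon and the imine carbon, and C2-H2 is lost at the methyl group. What goes with them? C2-C6 rises to a double bond, and C9-O5 drops to a single bond.

What comes out of all that? The open chain `[H]/N=C(/C)CCC=O` falls apart into two molecules. One is `OC1CC1`, a ring of three carbon atoms that carries a hydroxyl group. The other is `C=C=N`, where a carbon atom holds two double bonds, to a methylene end and to nitrogen.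

And the shape at the top of the path? At the saddle point the reacting atoms form a ring of six atoms: C2, H2, O5, C9, C4 and C6.

Now you can put the questions. How high is the barrier for a step that changes this many bonds? And how much does the answer depend on the level that is asked? Before any value, the convention: energies are given in electronic energy at B3LYP-D3(BJ)/def2-SVP in the gas phase, unless something else is named, and a barrier is counted from the minimum at the reactant end of the path.

The saddle point and the minima on both sides were optimised at B3LYP-D3(BJ)/def2-SVP, and for them the calculation finds a barrier of 86.5 kcal/mol in electronic energy above the minimum at the reactant end of the path at B3LYP-D3(BJ)/def2-SVP in the gas phase. How do the two ends of the path compare there? You get a 48.8 kcal/mol reaction energy in electronic energy between the minima at the two ends of the path at B3LYP-D3(BJ)/def2-SVP in the gas phase.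

Next, a single point on the same structures yields a barrier of 86.1 kcal/mol in electronic energy above the minimum at the reactant end of the path at B3LYP/def2-SVP//B3LYP-D3(BJ)/def2-SVP in the gas phase. Set against the geometry's own level, in electronic energy in the gas phase, the change from B3LYP-D3(BJ)/def2-SVP to B3LYP/def2-SVP//B3LYP-D3(BJ)/def2-SVP moves the barrier, counted from the minimum at the reactant end of the path, by 0.4 kcal/mol, which counts as about the same. For the two ends this level has a 46.8 kcal/mol reaction energy in electronic energy between the minima at the two ends of the path at B3LYP/def2-SVP//B3LYP-D3(BJ)/def2-SVP in the gas phase.

The third level again takes those structures as they are, and it returns a barrier of 92.0 kcal/mol in electronic energy above the minimum at the reactant end of the path at ωB97M-V/def2-TZVP//B3LYP-D3(BJ)/def2-SVP in the gas phase. Its value for the ends of the path is a 46.2 kcal/mol reaction energy in electronic energy between the minima at the two ends of the path at ωB97M-V/def2-TZVP//B3LYP-D3(BJ)/def2-SVP in the gas phase. And the shift? In electronic energy in the gas phase, the change from B3LYP-D3(BJ)/def2-SVP to ωB97M-V/def2-TZVP//B3LYP-D3(BJ)/def2-SVP raises the barrier, counted from the minimum at the reactant end of the path, by 5.5 kcal/mol.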